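Notes to self on a blind forecast and how it compares with the calculation. The forecaster could see the two drawn structures, the list of bonds that change, the level and the medium. It could see no energy, no length and no bond order.

The structures are the reactant `[H]/N=[C:9](\C/[C:2](C)=[CH:6]/C)[O:1]N` and the product `[H]/N=[C:9]1\C[C@@:2]1(C)[C@H:6](C)[O:1]N`. In the reactant C9 is the imine carbon. It carries O1, and O1 carries an amino group. A methylene group links C9 to C2. C2 bears a methyl group and is drawn with a double bond to C6, which bears a methyl group and a hydrogen. In the product C9, the methylene carbon and C2 make a three-membered ring, the imine nitrogen sits outside that ring, and O1 with its amino group stands on C6. So C9-C2 forms, C6-O1 forms and C9-O1 breaks, and C2-C6 drops to a single bond. The four reacting atoms C9, C2, C6 and O1 form a ring of four at the transition state.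

Now the reasoning from the structures alone. The forecaster reasoned that closing a three-membered ring while the aminooxy group is pulled across the alkene would demand a highly distorted geometry. It thought that the imine nitrogen could spread some positive character building on C9, and that the methyl group on C2 could help in the same manner. The forecaster judged that the amino group would let O1 act both as leaving group and as nucleophile. None of these helpers was expected to remove the cost of making the small ring, so the barrier was expected to be large. The forecaster argued that the breaking and the two formations would be coupled and that neither side would be strongly polarised, so the transition state should be central. On the lengths, it expected C9-O1 to be appreciably stretched and C9-C2 to be a long contact at the saddle point.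

Next, what the calculation gives, geometry before energy. The saddle point has C9-C2 at 1.71 Å and C6-O1 at 1.95 Å and C9-O1 at 1.76 Å at the transition state. On the two bonds to oxygen: C9-O1 at the transition state, 1.76 Å, is shorter than C6-O1, 1.95 Å. For what comes next, the charges are IAO charges and the bond orders are of Wiberg's kind, in the IAO basis, at B3LYP-D3(BJ)/def2-SVP on the data set's geometries. The calculation gives C9-C2 with a bond order of 0.57 at the transition state, C6-O1 with a bond order of 0.41 and C9-O1 with a bond order of 0.52. The former double bond appears as C2-C6 with a bond order of 1.23. On how far each has come: C9-C2 has made 60% of its change in bond order, and C6-O1 has made 43% of its change in bond order. For the breaking bond, C9-O1 has made 51% of its change in bond order. Over the whole set, the three forming and breaking bonds have made 51% of their change in bond order on average. The charges there are a charge of 0.29 e on C9 and a charge of -0.34 e on O1.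

For the energies a convention is needed: the level is B3LYP-D3/TZVP in the gas phase and the energies are given in electronic energy, unless something else is named; a barrier is counted from the reactant as the data set optimised it on its own. The energies are the RGD1 data set's own, at B3LYP-D3/TZVP; the set assigned the saddle point to this reaction with a trained classifier and reports no path followed from it at a DFT level; bond orders and charges are ours, at B3LYP-D3(BJ)/def2-SVP on the data set's geometries. The calculation gives an 83.5 kcal/mol barrier in electronic energy at B3LYP-D3/TZVP in the gas phase (above the reactant as the data set optimised it on its own). Between the two sides it gives a reaction energy in electronic energy at B3LYP-D3/TZVP in the gas phase (between the molecules of the two sides, each as the data set optimised it on its own) that comes to 32.1 kcal/mol. For the way back it gives a reverse barrier of 51.4 kcal/mol in electronic energy at B3LYP-D3/TZVP in the gas phase (above the product as the data set optimised it on its own).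

Item by item, then. On the barrier: the blind forecast of 42.0 kcal/mol for the barrier in electronic energy at B3LYP-D3/TZVP in the gas phase (above the reactant as the data set optimised it on its own) came out 41.5 kcal/mol too low. On the look of the saddle point: the blind forecast that the transition state would be central holds: the saddle point is central. On the ring-closing bond: the blind forecast of 2.20 Å for C9-C2 at the transition state came out 0.49 Å too long. On the breaking bond: the forecast of 1.90 Å for C9-O1 came out 0.14 Å too long, which counts as a hit.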